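`C[C:3]1=[C:9](c2ccco2)[N:4](C)[C:1](=[O:10])[C:2]1=[O:6]`

Look for N4-C1 and C1-C2 in this drawing: `C[C:3]1=[C:9](c2ccco2)[N:4](C)[C:1](=[O:10])[C:2]1=[O:6]>>C[C:3](/[C:9](c1ccco1)=[N:4]/C)=[C:2]=[O:6].[C-:1]#[O+:10]`. The step drawn here, read from left to right, is a loss of carbon monoxide from a pyrrole-2,3-dione to an imidoylketene. What is the molecule on the left? It is a five-membered ring with one nitrogen. Walk round it and you meet N4, C1, C2, C3 and C9, with a double bond between C3 and C9. C1 carries O10 as an amide carbonyl group on N4, and C2 carries O6 as a ketone. What sits at the other ring atoms? N4 and C3 each bear a methyl group, and C9 bears a furan ring, attached through the furan carbon next to its oxygen. What breaks? N4-C1 and C1-C2 are lost, and C1 leaves the ring with O10. No pair of atoms that stands apart on the left is bonded on the right. What do you find on the right? Two molecules: an open chain and carbon monoxide. In the chain, C2-C3 rises to a double bond, which gives the ketene unit of C3, C2 and O6. N4-C9 rises to a double bond, an imine with its methyl group on N4 and the furan ring on C9. C3-C9 drops to a single bond and links the two units. In carbon monoxide, C1 and O10 share a triple bond, with the formal negative charge on C1 and the formal positive charge on O10. Reaction energies are differences between the separate, relaxed molecules of the two sides; one set of geometries, optimised at B3LYP-D3(BJ)/def2-SVP, serves both levels; all energies are electronic energies in the gas phase. This step's reaction energy reads 40.6 kcal/mol at B3LYP/def2-SVP and 44.4 kcal/mol at B3LYP-D3(BJ)/def2-SVP: a shift of +3.8 kcal/mol. For this class (226 counted steps), the median shift is +3.9 kcal/mol and eight of ten fall between +3.4 kcal/mol and +4.2 kcal/mol; among those counted, this step lies inside that span. For a further step of this class, its reaction energy at B3LYP/def2-SVP plus 3.9 kcal/mol stands for the one at B3LYP-D3(BJ)/def2-SVP, allowing 0.5 kcal/mol, as far as that span reaches from the median; the margin tells how well the one level can stand in for the other in this class, not how accurate either is. Applied to this step, the rule turns 40.6 kcal/mol into 44.5 kcal/mol (plus 3.9 kcal/mol), where B3LYP-D3(BJ)/def2-SVP gives 44.4 kcal/mol, 0.1 kcal/mol away, inside the margin. B3LYP-D3(BJ)/def2-SVP puts this step's reaction energy too high: on the same geometries ωB97M-V/def2-TZVP gives +33.0 kcal/mol.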